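Here is the problem as it is set. We are given the step `C[C:3](C)([OH:8])/[CH:4]=[CH:2]\O>>C[C:3](C)=[CH:4][CH:2](O)[OH:8]`, in which a hydroxyl group changes its carbon within one molecule. How high is the barrier, and which of the two carbon-oxygen bonds that change is further along at the transition state? For the convention, energies are given in electronic energy at B3LYP-D3/TZVP in the gas phase, unless something else is named, and a barrier is counted from the reactant as the data set optimised it on its own. Bond orders and charges are ours, at B3LYP-D3(BJ)/def2-SVP on the geometries of the RGD1 data set; the energies are that set's own, at B3LYP-D3/TZVP; the set assigned the saddle point to this reaction with a trained classifier, and it reports no path followed from it at a DFT level. The data set lists this step in the opposite direction: the side told here as the reactant is the one that it lists as the product, and the barrier told here is counted from the data set's own energies of the saddle point and of that side.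

Let us read the structures. In the reactant `C[C:3](C)([OH:8])/[CH:4]=[CH:2]\O`, the hydroxyl oxygen O8 is bonded to C3, which also bears two methyl groups. C3 is bonded to C4, and C4 is double-bonded to C2, which bears a second hydroxyl group. In the product `C[C:3](C)=[CH:4][CH:2](O)[OH:8]`, O8 is bonded to C2, so that carbon bears two hydroxyl groups, and the double bond stands between the dimethyl carbon and C4. We list the changes. C3-O8 breaks. C2-O8 forms. C3-C4 rises to a double bond. C2-C4 drops to a single bond. The reacting atoms C3, C4, C2 and O8 make a ring of four atoms at the transition state, with the oxygen bridging the two outer carbons of the three-carbon unit.

What would one expect for the height? The forecaster reasoned that a shift of this kind within a four-membered arrangement is electronically disfavoured, so it expected a high barrier. The forecaster argued that the migration should be polar, with positive charge building on the three-carbon fragment as the hydroxyl departs. It thought that this charge would be stabilised by the two methyl groups at one terminus and by the oxygen lone pair at the other, and that this should bring the cost down. It reasoned that unscreened charge separation would keep the step costly all the same.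

For the climb itself the calculation gives a barrier of 58.1 kcal/mol in electronic energy at B3LYP-D3/TZVP in the gas phase (above the reactant as the data set optimised it on its own). On that height: the blind forecast of 38.0 kcal/mol for the barrier in electronic energy at B3LYP-D3/TZVP in the gas phase (above the reactant as the data set optimised it on its own) was 20.1 kcal/mol too low. Between the two sides the calculation gives a reaction energy in electronic energy at B3LYP-D3/TZVP in the gas phase (between the molecules of the two sides, each as the data set optimised it on its own) that comes to -5.6 kcal/mol. For the way back it gives a 63.7 kcal/mol reverse barrier in electronic energy at B3LYP-D3/TZVP in the gas phase (above the product as the data set optimised it on its own).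

Next we ask what the saddle point looks like. The forecaster expected both carbon-oxygen distances to be long. It expected the breaking bond at the dimethyl carbon to be somewhat longer than the forming one, since it thought that the enol carbon would attract the oxygen earlier than the other carbon would release it.

The calculated geometry has C3-O8 at 2.30 Å and C2-O8 at 2.31 Å at the transition state. On the breaking bond: the forecast of 2.10 Å for C3-O8 was 0.20 Å too short. On the forming bond: the forecast of 2.00 Å for C2-O8 was 0.31 Å too short.

Distances alone leave open how much bonding there is, and for that we turn to bond orders and charges; the charges are IAO charges and the bond orders are of Wiberg's kind, in the IAO basis, at B3LYP-D3(BJ)/def2-SVP on the data set's geometries. To the oxygen, the calculation gives a C3-O8 bond order of 0.32 at the transition state and a C2-O8 bond order of 0.30. In the carbon skeleton it gives a C3-C4 bond order of 1.42 and a C2-C4 bond order of 1.41. The question of polarity is one for the charges, where the calculation gives -0.80 e on O8, beside 0.21 e on C3 and 0.21 e on C2.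

Finally, how far has each carbon-oxygen bond come? Measured as shares of the change between reactant and product, C3-O8 has made 68% of its change in bond order, and C2-O8 has made 29% of its change in bond order. By this measure, the forecaster's guess that the enol carbon would attract the oxygen earlier than the other carbon would release it did not hold. On the position of the saddle point: this is a central transition state.

The answer: a barrier of 58.1 kcal/mol in electronic energy at B3LYP-D3/TZVP in the gas phase (above the reactant as the data set optimised it on its own); C3-O8 further along than C2-O8 at the transition state.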